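The step is `CC[N+:4](=[CH2:1])[C-:5](C#N)[C:7](C#N)=[O:2]>>CC[N:4]1[CH2:1][O:2][C:7](C#N)=[C:5]1C#N`. C1 is a methylene end, double-bonded to N4, and N4 carries an ethyl group and a formal positive charge. C5, next to N4, carries a cyano group and a formal negative charge. C7, joined to C5, carries a second cyano group and the carbonyl oxygen O2.

As drawn, from left to right, this step is a ring closure of an acyl azomethine ylide to a 4-oxazoline.

What has to change? C1-O2 forms, and in the drawing no bond breaks. C5-C7 rises to a double bond, while N4-C1 and C7-O2 each drop to a single bond. The product `CCN1COC(C#N)=C1C#N` holds a five-membered ring.

How long is the new bond at the saddle point? The optimised structure, with a single imaginary frequency of 322i cm-1, has C1-O2 measuring 1.99 Å at the transition state. The finished ring has C1-O2 measuring 1.44 Å at the product end of the path.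

How far has each bond travelled by then? Here, by bond order is meant the Wiberg bond order in the IAO basis, by charge the IAO charge, at B3LYP-D3(BJ)/def2-SVP. The calculation finds a C1-O2 bond order of 0.40 at the transition state, and C1-O2 has covered 36% of the way to its product bond order. The three other bonds stand at a C5-C7 bond order of 1.37, an N4-C1 bond order of 1.43 and a C7-O2 bond order of 1.38.

Where on the path does this point lie, and does the path break into parts? This is an early transition state, and along the path the bonds change in one stage.

What happens to the charges on the two atoms that join? For the methylene end, the calculation places a charge of -0.16 e on C1 at the reactant end of the path, and beside it a charge of -0.01 e on C1 at the transition state. For the oxygen, it places a charge of -0.44 e on O2 at the reactant end of the path, and beside it a charge of -0.42 e on O2 at the transition state.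

How high is the barrier? Now the convention for the energies: unless something else is named, barriers are counted from the reactant at its lowest located minimum and given in free energy (low modes after Grimme, 1 M), in the gas phase, at ωB97M-V/def2-TZVP//B3LYP-D3(BJ)/def2-SVP. The calculation gives a 9.3 kcal/mol barrier above the reactant at its lowest located minimum, in free energy (low modes after Grimme, 1 M) at ωB97M-V/def2-TZVP//B3LYP-D3(BJ)/def2-SVP in the gas phase.

Does a polar continuum change that height? In the calculation, the barrier, counted from the reactant at its lowest located minimum, rises by 1.3 kcal/mol on the way from the gas phase into the SMD (solvation model based on density) continuum model of acetonitrile, at B3LYP-D3(BJ)/def2-SVP, in electronic energy.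

Where does the step end? The computed profile closes with a -5.2 kcal/mol reaction energy between the reactant and the product, each at its lowest located minimum, in free energy (low modes after Grimme, 1 M) at ωB97M-V/def2-TZVP//B3LYP-D3(BJ)/def2-SVP in the gas phase.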